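`C[C@@H:4]1[S:9][CH:1]=[C:3]1c1ccoc1>>C/[CH:4]=[C:3](\c1ccoc1)[CH:1]=[S:9]`

`C[C@@H:4]1[S:9][CH:1]=[C:3]1[N+](=O)[O-]>>C/[CH:4]=[C:3](\[N+](=O)[O-])[CH:1]=[S:9]`

Read from left to right, both reactions drawn here are of one class: each is a four-electron ring opening of a 2H-thiete.

The single change between the two structures is the group on C3: the 3-furyl member carries a furan ring there, joined through one of its carbons, and the nitro member carries a nitro group, joined through its nitrogen. Each reactant is a four-membered ring of one sulfur atom and three carbon atoms. Within that ring, S9 is bonded to C1 and C4, C1 is double-bonded to C3, and C3 is single-bonded to C4. C4 is the saturated ring carbon and bears a hydrogen and a methyl group, while C1 bears a hydrogen. In both members S9-C4 breaks, and this is the one bond that breaks; no bond forms between atoms that were unconnected. S9-C1 rises to a double bond, C3-C4 rises to a double bond, and C1-C3 drops to a single bond. The changed group sits on a reacting atom: C3 is next to C4, one end of the breaking bond, and C3 is itself an end of two bonds that change order. Each product is an open-chain thioaldehyde, with S9 double-bonded to C1, and with C3 carrying the changed group and a double bond to C4, which keeps its methyl group.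

All barriers here are electronic energies from one level, B3LYP-D3(BJ)/def2-SVP; no lower barrier is named where the two lie within 1.0 kcal/mol; the zero of both barriers is the reactant at its lowest located minimum; both media use one set of geometries, optimised in the gas phase.

The 3-furyl member comes to a barrier of 22.7 kcal/mol in the gas phase, the nitro member to one of 20.4 kcal/mol; the nitro member's is the lower by 2.3 kcal/mol.

The 3-furyl member's barrier stands at 21.6 kcal/mol and the nitro member's at 19.9 kcal/mol in a conductor-like polarizable continuum model of acetonitrile; between the two lies a gap of 1.7 kcal/mol, the nitro member being the lower.

The barriers move by -1.1 kcal/mol for the 3-furyl member and by -0.5 kcal/mol for the nitro member between the gas phase and the conductor-like model of acetonitrile: the gap (the nitro member's barrier less the 3-furyl member's) goes from -2.3 kcal/mol to -1.7 kcal/mol and so moves by 0.6 kcal/mol.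

With 114 pairs of 91 reactions of this class counted, the median size of a barrier's move is 1.2 kcal/mol, that of a gap's move 0.4 kcal/mol; 0.9 kcal/mol or less is the move of eight gaps in ten; where the gap is called in the gas phase, in 72 pairs, the order holds in the conductor-like model of acetonitrile in 67, turns in none and is too close to call in 5; this pair is among those counted.

For a further pair of this class, the gap in the gas phase stands for the gap in the conductor-like model of acetonitrile, give or take 0.9 kcal/mol in eight cases of ten; a barrier by itself moves by 1.2 kcal/mol in the median, at least twice as far as a gap (0.4 kcal/mol); how true the continuum model is lies outside these numbers.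

Here the gap moves by 0.6 kcal/mol, which is within the allowance of 0.9 kcal/mol; and the order stands: the lower barrier is the nitro member's in the gas phase and in the conductor-like model of acetonitrile.

How often such an estimate holds was counted on some computed cases of the class; for further cases it may hold less often.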